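A: Take `c1cc([C@H](c2c(=O)oc3c([c:1]2[O-:7])ccc(OC)c3)CC)ccc1.[CH3:3][Cl:8]>>C([C@H](c1ccccc1)c1c(=O)oc2cc(ccc2[c:1]1[O:7][CH3:3])OC)C.[Cl-:8]`: O7-C3 has to form and C3-Cl8 has to break. The change drawn is a substitution of halide by an aryloxide.

B: Read the drawing for me.

A: In the reactants O7 carries the negative charge and C3 is bonded to Cl8. In the products O7 is bonded to C3 and Cl8 stands alone as the anion. One bond forms and one breaks.

B: Then my questions are these. How high is the barrier of this step? In which kind of energy is it quoted? And from which reference is it counted, given that two molecules come in?

A: Let me fix the terms before any number: the scale is gas-phase electronic energy, from the separated molecules, save where noted. The coordinates and energies rest on OrbMol v2, which is a neural network potential. This step has a barrier of 15.3 kcal/mol above the separate molecules, in electronic energy. A single starting conformer stands behind the barrier.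

B: That is one number for one saddle point. What becomes of it when the kind of energy changes?

A: Take free energy next. The barrier measured from the separate molecules grows by 11.9 kcal/mol as free energy (1 atm, 298 K, Grimme's treatment of low modes) takes the place of electronic energy. The step then has a barrier of 27.2 kcal/mol above the separated molecules, in free energy.

B: What does the treatment of low modes after Grimme do to the vibrations?

A: Each vibration's entropy is placed between that of a harmonic oscillator and that of a free rotor, the softer vibrations closer to the rotor, while zero-point energy and enthalpy stay harmonic.

B: Now the reference. Two partners can be counted apart, or as the pair they form. What separates those two counts?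

A: Counting from the complex of both partners instead of the isolated molecules adds 8.2 kcal/mol to the electronic barrier. For the pair, this step has a barrier of 23.5 kcal/mol above the complex of the two partners, in electronic energy. Beside it stands a barrier of 24.8 kcal/mol above the two partners' complex, in free energy. The potential was fitted to ωB97M-V/def2-TZVPD.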